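Student: How do the chair path and the boat path of this rearrangement compare?

Tutor: Start with what the two paths share: the reactant, the product and the bonds drawn as forming and breaking. Both begin at `C[C:5](=[CH2:1])[O:2][CH2:9]/[CH:4]=[CH:7]/c1ccc(Br)cc1`. In that molecule C5 carries a methyl group, a double bond to the methylene carbon C1 and the oxygen O2. O2 is joined to the methylene carbon C9, C9 is joined to C4, and C4 is double-bonded to C7, which bears the bromophenyl ring. Both paths end at `C[C:5]([CH2:1][C@H:7](c1ccc(Br)cc1)[CH:4]=[CH2:9])=[O:2]`. There C7 carries the bromophenyl ring, C1 and C4; C4 is double-bonded to C9, and C5 is double-bonded to O2. The whole change, as drawn, is `C[C:5](=[CH2:1])[O:2][CH2:9]/[CH:4]=[CH:7]/c1ccc(Br)cc1>>C[C:5]([CH2:1][C@H:7](c1ccc(Br)cc1)[CH:4]=[CH2:9])=[O:2]`.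

Read the bonds off those drawings. C1-C7 forms and O2-C9 breaks. C5-O2 rises to a double bond, C1-C5 drops to a single bond, C9-C4 rises to a double bond and C4-C7 drops to a single bond. At the transition state the reacting atoms C1, C5, O2, C9, C4 and C7 form a ring of six atoms.

The drawn bonds are the same on both paths, and the fork lies in the shape of that ring. On the chair path the six atoms lie roughly as in the chair form of cyclohexane, and on the boat path roughly as in its boat form.

That leaves some open questions. How long are the two changing bonds at each saddle point? A term for what comes next: by bond order is meant the Wiberg bond order in the IAO basis, at B3LYP-D3(BJ)/def2-SVP. Which of the two bonds has come further on each path? And how high is each barrier?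

Take the chair path. Its saddle point shows lengths of 2.37 Å for C1-C7 and 1.97 Å for O2-C9 at the chair transition state. As for progress, at the chair transition state, C1-C7 is less advanced than O2-C9.

Now the boat path. Its saddle point shows lengths of 2.45 Å for C1-C7 and 2.02 Å for O2-C9 at the boat transition state. Here too, at the boat transition state, C1-C7 is less advanced than O2-C9. Setting the progress of the two paths beside each other, the two paths are about the same in the share of its change in bond order that C1-C7 has made and the share of its change in bond order that O2-C9 has made, all at the transition state. As for position along the way, the transition state is central in both paths.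

Next come the heights. The level is ωB97M-V/def2-TZVP//B3LYP-D3(BJ)/def2-SVP in the gas phase, the energies are given in electronic energy and a barrier is counted from the reactant at its lowest located minimum, unless something else is named. Setting the two paths beside each other, from the chair path to the boat path the barrier in electronic energy above the reactant at its lowest located minimum at ωB97M-V/def2-TZVP//B3LYP-D3(BJ)/def2-SVP in the gas phase goes up by 3.0 kcal/mol, from 32.4 kcal/mol to 35.4 kcal/mol. The chair path is favoured over the boat path, of the paths computed. Turning to the product, the reaction energy in electronic energy between the reactant and the product, each at its lowest located minimum at ωB97M-V/def2-TZVP//B3LYP-D3(BJ)/def2-SVP in the gas phase on the chair path, -17.6 kcal/mol, and that on the boat path, -17.6 kcal/mol, are about the same. The geometries come with barriers of their own, and the barrier in electronic energy above the reactant at its lowest located minimum at B3LYP-D3(BJ)/def2-SVP in the gas phase on the boat path, 28.5 kcal/mol, is higher than that on the chair path, 26.6 kcal/mol.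

How do the two saddle points compare, bond by bond? O2-C9 at the chair transition state, 1.97 Å, is shorter than that bond at the boat transition state, 2.02 Å. C1-C7 at the boat transition state, 2.45 Å, is longer than that bond at the chair transition state, 2.37 Å.

Does the C1-C7 distance at the transition state go along with the barrier here?

In this pair the lower barrier in electronic energy above the reactant at its lowest located minimum at ωB97M-V/def2-TZVP//B3LYP-D3(BJ)/def2-SVP in the gas phase goes with the shorter C1-C7 distance at the transition state.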